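`CO[C:1](=[S:8])[O:4][c:3]1ccc(C(C)C)cc1`

The bonds we have to make and break are C3-S8 and C3-O4, and we write them out on the board in `CO[C:1](=[S:8])[O:4][c:3]1ccc(C(C)C)cc1>>CO[C:1]([S:8][c:3]1ccc(C(C)C)cc1)=[O:4]`. C3-S8 forms and C3-O4 breaks. As drawn, from left to right, this step is a 1,3 shift of an aryl group from oxygen to sulfur in O-aryl thiono compounds. C3 is the ring carbon that holds O4 on the left of the arrow, and the isopropyl group stands para to it. C1 carries the methoxy group and stays bonded to both O4 and S8 on both sides of the arrow. C1-S8 drops to a single bond, and O4-C1 rises to a double bond.

Between these two structures we need a saddle point. It and the minima on both sides are optimised at B3LYP-D3(BJ)/def2-SVP, in the gas phase, and every other level we write up is a single point on those structures. How high is the saddle point, what separates the two ends, and how far do those numbers differ from level to level? Unless something else is named, barriers are counted from the reactant at its lowest located minimum and given in electronic energy, in the gas phase, at B3LYP-D3(BJ)/def2-SVP. The climb from `COC(=S)Oc1ccc(C(C)C)cc1` comes out as a 44.6 kcal/mol barrier in electronic energy above the reactant at its lowest located minimum at B3LYP-D3(BJ)/def2-SVP in the gas phase. Across the whole step we write down a reaction energy that comes to -13.1 kcal/mol in electronic energy between the reactant and the product, each at its lowest located minimum at B3LYP-D3(BJ)/def2-SVP in the gas phase.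

Now we start a new line on the board. That entry carries a 44.7 kcal/mol barrier in electronic energy above the reactant at its lowest located minimum at B3LYP/def2-SVP//B3LYP-D3(BJ)/def2-SVP in the gas phase. For the two ends it carries a reaction energy that comes to -13.0 kcal/mol in electronic energy between the reactant and the product, each at its lowest located minimum at B3LYP/def2-SVP//B3LYP-D3(BJ)/def2-SVP in the gas phase. At B3LYP-D3(BJ)/def2-SVP, in electronic energy, the D3(BJ) dispersion term moves the barrier, counted from the reactant at its lowest located minimum, by 0.1 kcal/mol: the two values count as about the same.

Next we change the basis set, and the board gets two entries for it. The entry for the plain hybrid holds a 43.5 kcal/mol barrier in electronic energy above the reactant at its lowest located minimum at B3LYP/6-31G(d)//B3LYP-D3(BJ)/def2-SVP in the gas phase. Across the step it holds a reaction energy that comes to -13.4 kcal/mol in electronic energy between the reactant and the product, each at its lowest located minimum at B3LYP/6-31G(d)//B3LYP-D3(BJ)/def2-SVP in the gas phase. With B3LYP-D3(BJ)/def2-SVP as the reference, B3LYP/6-31G(d)//B3LYP-D3(BJ)/def2-SVP gives a barrier, counted from the reactant at its lowest located minimum, that is 1.1 kcal/mol lower, in electronic energy in the gas phase. We put the dispersion term back and write a 43.3 kcal/mol barrier in electronic energy above the reactant at its lowest located minimum at B3LYP-D3(BJ)/6-31G(d)//B3LYP-D3(BJ)/def2-SVP in the gas phase. Its partner for the two ends is a reaction energy that comes to -13.4 kcal/mol in electronic energy between the reactant and the product, each at its lowest located minimum at B3LYP-D3(BJ)/6-31G(d)//B3LYP-D3(BJ)/def2-SVP in the gas phase. With B3LYP-D3(BJ)/def2-SVP as the reference, B3LYP-D3(BJ)/6-31G(d)//B3LYP-D3(BJ)/def2-SVP gives a barrier, counted from the reactant at its lowest located minimum, that is 1.3 kcal/mol lower, in electronic energy in the gas phase.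

Two more names go on the board. The next entry brings a 45.7 kcal/mol barrier in electronic energy above the reactant at its lowest located minimum at PBE0-D3(BJ)/def2-SVP//B3LYP-D3(BJ)/def2-SVP in the gas phase. For the two ends we add a reaction energy that comes to -13.2 kcal/mol in electronic energy between the reactant and the product, each at its lowest located minimum at PBE0-D3(BJ)/def2-SVP//B3LYP-D3(BJ)/def2-SVP in the gas phase. With B3LYP-D3(BJ)/def2-SVP as the reference, PBE0-D3(BJ)/def2-SVP//B3LYP-D3(BJ)/def2-SVP gives a barrier, counted from the reactant at its lowest located minimum, that is 1.1 kcal/mol higher, in electronic energy in the gas phase. The final entry on our list holds a 46.2 kcal/mol barrier in electronic energy above the reactant at its lowest located minimum at ωB97M-V/def2-TZVP//B3LYP-D3(BJ)/def2-SVP in the gas phase. Beside it we write a reaction energy that comes to -14.9 kcal/mol in electronic energy between the reactant and the product, each at its lowest located minimum at ωB97M-V/def2-TZVP//B3LYP-D3(BJ)/def2-SVP in the gas phase. With B3LYP-D3(BJ)/def2-SVP as the reference, ωB97M-V/def2-TZVP//B3LYP-D3(BJ)/def2-SVP gives a barrier, counted from the reactant at its lowest located minimum, that is 1.6 kcal/mol higher, in electronic energy in the gas phase.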